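B: How high is the barrier of this step?

A: Look at the drawing before any energy: `c1(c(cc(c(OC[CH:7]=[CH2:4])[c:9]1)C(=O)N1Cc2ccccc2C1)Nc1ccc(C)cc1)O>>c1(ccc(C)cc1)Nc1cc(c2[c:9](c1O)[C@H:7](CO2)[CH2:4])C(N1Cc2ccccc2C1)=O`. The drawing shows a closure of a five-membered ring by an aryl radical at an allyl group. The reactant has its unpaired electron on C9, a ring carbon, flanked by the carbon with the hydroxyl group and the carbon with the allyl ether oxygen. That oxygen carries a methylene, then C7, then the terminal C4.

B: Which bonds change?

A: C7-C9 forms. C4-C7 falls to a single bond. In the product C4 is a methylene on C7 and carries the unpaired electron, and C7 sits in the new ring with the oxygen and its methylene.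

B: What about the amide carbonyl and the arylamino nitrogen?

A: Both stand on the same ring, one next to the oxygen-bearing carbon, the other next to the hydroxyl carbon. Neither is bonded to a reacting atom.

B: How close are C7 and C9 at the saddle, and how far has C4-C7 stretched there?

A: The optimised structure has a C7-C9 distance of 2.32 Å in the transition state, alongside a C4-C7 distance of 1.35 Å at the saddle point.

B: And C4-C7 on either side of it?

A: On one side stands a C4-C7 distance of 1.32 Å at the reactant end. On the other stands a C4-C7 distance of 1.48 Å at the path's product end, next to a C7-C9 distance of 1.51 Å at the path's product end.

B: Now the height.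

A: A note on the energies: values are gas-phase free energy (low modes after Grimme, 298 K, 1 atm), counted from the starting minimum. Behind both energies and geometries stands a neural network potential, OrbMol v2. The calculation gives this step a barrier that comes to 2.2 kcal/mol. The barrier rests on one starting conformer.

B: Where does the step finish?

A: It comes with a reaction energy of -34.4 kcal/mol between the minima at either end. The potential approximates ωB97M-V with def2-TZVPD.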